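Which end of this dipole bonds to which carbon of the diene, and how do the four possible paths compare?

Let us start with what the drawings show. The dipole is `O=C1CC[N+:3](=[CH2:8])[N-:4]1`. Its ring has five members. The ring holds a carbonyl group, two methylene groups, N3 and N4. N4 carries the formal negative charge and sits right next to the carbonyl carbon. N3 carries the formal positive charge and bears the methylene carbon C8 outside the ring through a double bond. C8 and N4 are the two ends of the dipole, and N3 is its middle atom.

The partner is `C=CC[CH:2]=[CH2:9]`. Its reacting double bond joins C2, which carries the allyl group, to C9, a bare methylene end. The allyl group keeps its own double bond in every product drawn.

Either end of the dipole can take either alkene carbon, and that is the fork. One way is `O=C1CC[N+:3](=[CH2:8])[N-:4]1.C=CC[CH:2]=[CH2:9]>>C=CC[C@@H:2]1[N:4]2C(=O)CC[N:3]2[CH2:8][CH2:9]1`, with C8-C9 and N4-C2 as the new bonds. The other way is `O=C1CC[N+:3](=[CH2:8])[N-:4]1.C=CC[CH:2]=[CH2:9]>>C=CC[C@H:2]1[CH2:8][N:3]2CCC(=O)[N:4]2[CH2:9]1`, with C8-C2 and N4-C9 as the new bonds. On both ways C8-N3 drops to a single bond and C2-C9 drops to a single bond. Each way has an endo and an exo transition state, which gives four paths. Their names say whether the substituted carbon C2 bonds to nitrogen or to carbon. The endo and exo substituted carbon at nitrogen paths both lead to `C=CC[C@H]1CCN2CCC(=O)N12`. The endo substituted carbon at carbon path leads to `C=CC[C@H]1CN2CCC(=O)N2C1`, and the exo substituted carbon at carbon path leads to `C=CC[C@@H]1CN2CCC(=O)N2C1`. These are mirror images, and the hand drawn is arbitrary: the reactants are achiral, so each path gives both enantiomers.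

What would one expect from the structures alone? The forecaster reasoned that C8 would be the electron-poor end and N4 the electron-rich end. It reasoned that the highest occupied orbital of the alkene would be largest at C9. The forecaster expected that the strongest bonding would be C8 with C9, which would force N4 onto C2. It thought that the nitrogen end of the dipole would also leave the allyl group more room. The forecaster expected that both paths with the substituted carbon at nitrogen would lie below both paths with it at carbon. It argued that the allyl group would have no acceptor orbital to offer. It reasoned that endo would cost some repulsion over the ring and its carbonyl, so exo should lie below endo in each pair.

Unless the sentence names something else, read every energy as electronic energy at ωB97M-V/def2-TZVP on geometries from B3LYP-D3(BJ)/def2-SVP in the gas phase and every barrier as measured from the separated molecules. As for the four barriers, the blind forecast that the barriers would rise in the order the exo substituted carbon at nitrogen path, the endo substituted carbon at nitrogen path, the exo substituted carbon at carbon path and the endo substituted carbon at carbon path holds as far as the calculation tells them apart: in rising order of the barrier in electronic energy above the separated molecules at ωB97M-V/def2-TZVP//B3LYP-D3(BJ)/def2-SVP in the gas phase: the exo substituted carbon at nitrogen path, 8.0 kcal/mol; the endo substituted carbon at nitrogen path, 9.5 kcal/mol; the exo substituted carbon at carbon path, 10.8 kcal/mol, and the endo substituted carbon at carbon path, 11.2 kcal/mol, about the same.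

Look first at two paths that lead to one product: the exo substituted carbon at nitrogen path is favoured over the endo substituted carbon at nitrogen path, of the paths computed. In the calculation, the barrier in electronic energy above the separated molecules at ωB97M-V/def2-TZVP//B3LYP-D3(BJ)/def2-SVP in the gas phase of the endo substituted carbon at nitrogen path lies 1.5 kcal/mol above that of the exo substituted carbon at nitrogen path. Across the fork, the barrier in electronic energy above the separated molecules at ωB97M-V/def2-TZVP//B3LYP-D3(BJ)/def2-SVP in the gas phase of the exo substituted carbon at nitrogen path lies 2.8 kcal/mol below that of the exo substituted carbon at carbon path. For the other carbon path, the barrier in electronic energy above the separated molecules at ωB97M-V/def2-TZVP//B3LYP-D3(BJ)/def2-SVP in the gas phase of the exo substituted carbon at nitrogen path lies 3.2 kcal/mol below that of the endo substituted carbon at carbon path.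

Now to the transition states themselves, where the bond orders are of Wiberg's kind, in the IAO basis and the charges are IAO charges, at B3LYP-D3(BJ)/def2-SVP. The transition state is early in all four paths. Among the paths that bond the substituted carbon to nitrogen, the two forming bonds have made 32% of their change in bond order on average at the transition state of the exo substituted carbon at nitrogen path, and the two forming bonds have made 34% of their change in bond order on average at the transition state of the endo substituted carbon at nitrogen path. Across the fork, the two forming bonds have made 35% of their change in bond order on average at the transition state of the exo substituted carbon at carbon path, and the two forming bonds have made 37% of their change in bond order on average at the transition state of the endo substituted carbon at carbon path. How evenly do the two new bonds share that change? In rising order of the synchronicity at the transition state: the endo substituted carbon at nitrogen path, 0.78, and the exo substituted carbon at nitrogen path, 0.81, about the same; the exo substituted carbon at carbon path, 0.87, and the endo substituted carbon at carbon path, 0.89, about the same.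

The two alkene carbons come next, with C9 with a charge of -0.32 e at the transition state of the exo substituted carbon at nitrogen path and C2 with a charge of -0.07 e. Its endo partner shows C9 with a charge of -0.32 e at the transition state of the endo substituted carbon at nitrogen path and C2 with a charge of -0.07 e. Across the fork stand C9 with a charge of -0.24 e at the transition state of the exo substituted carbon at carbon path and C2 with a charge of -0.16 e. Its endo partner shows C9 with a charge of -0.24 e at the transition state of the endo substituted carbon at carbon path and C2 with a charge of -0.17 e.

What remains is the far end of each path, the finished products. In rising order of the reaction energy in electronic energy between the separate, relaxed molecules of the two sides at ωB97M-V/def2-TZVP//B3LYP-D3(BJ)/def2-SVP in the gas phase: the endo substituted carbon at nitrogen path, -47.2 kcal/mol, and the exo substituted carbon at nitrogen path, -47.2 kcal/mol, about the same; the endo substituted carbon at carbon path, -45.6 kcal/mol, and the exo substituted carbon at carbon path, -45.6 kcal/mol, about the same.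

Does the reaction energy go along with the barrier here?

Among the four paths, in every pair that differs in both, the lower barrier in electronic energy above the separated molecules at ωB97M-V/def2-TZVP//B3LYP-D3(BJ)/def2-SVP in the gas phase goes with the lower reaction energy between the separate, relaxed molecules of the two sides; in one further pair the barrier differs though the reaction energy does not.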